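The drawing fixes the groups around the reacting atoms: `C=C(c1ccccn1)/[CH:9]=[CH:6]\[CH:4]=[CH:1]/[CH3:7]>>C=C(c1ccccn1)[CH2:9]/[CH:6]=[CH:4]\[CH:1]=[CH2:7]`. C7 is a methyl carbon attached to C1 at one end of the chain. C9, at the other end, carries the branched alkene carbon with its methylene end and its pyridine ring. In the reactant, C9 is doubly bonded to C6 and C1 is doubly bonded to C4. H7 moves from C7 to C9, so H7-C7 breaks and H7-C9 forms. C6-C9 and C1-C4 each drop to a single bond, while C4-C6 and C7-C1 each rise to a double bond.

As drawn, from left to right, this step is a [1,5]-sigmatropic hydrogen shift.

From the structures one would expect the cost of the cyclic transition state to set the barrier, with a carbon-hydrogen bond partly broken there. The forecaster reasoned that the groups at C9 would stabilise that transition state a little by extending conjugation. It thought the barrier would lie somewhat below that of the bare parent. The forecaster expected an uphill step overall. The forecaster reasoned that the product would lose extended conjugation and an alkyl substituent on an alkene, and that both losses would cost energy, but it was mistaken to count the second loss, since C9 becomes an alkyl substituent as C7 ceases to be one.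

For the discussion that follows, unless something else is named, an energy here is an electronic energy at ωB97M-V/def2-TZVP on geometries from B3LYP-D3(BJ)/def2-SVP in the gas phase and a barrier is counted from the reactant at its lowest located minimum. The saddle point stands at a 39.5 kcal/mol barrier at ωB97M-V/def2-TZVP//B3LYP-D3(BJ)/def2-SVP in the gas phase, in electronic energy, above the reactant at its lowest located minimum. The blind forecast of 34.0 kcal/mol for the barrier in electronic energy above the reactant at its lowest located minimum at ωB97M-V/def2-TZVP//B3LYP-D3(BJ)/def2-SVP in the gas phase came out 5.5 kcal/mol too low.

Zero-point energy enters first, with a 36.6 kcal/mol barrier at ωB97M-V/def2-TZVP//B3LYP-D3(BJ)/def2-SVP in the gas phase, in electronic energy with zero-point energy, above the reactant at its lowest located minimum. Enthalpy comes next, as a 35.7 kcal/mol barrier at ωB97M-V/def2-TZVP//B3LYP-D3(BJ)/def2-SVP in the gas phase, in enthalpy, above the reactant at its lowest located minimum. The harmonic treatment then gives a 37.9 kcal/mol barrier at ωB97M-V/def2-TZVP//B3LYP-D3(BJ)/def2-SVP in the gas phase, in free energy (harmonic, 1 atm), above the reactant at its lowest located minimum. The other standard state gives a 37.9 kcal/mol barrier at ωB97M-V/def2-TZVP//B3LYP-D3(BJ)/def2-SVP in the gas phase, in free energy (harmonic, 1 M), above the reactant at its lowest located minimum.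

The treatment of low modes after Grimme places each vibration's entropy between that of a harmonic oscillator and that of a free rotor, closer to the rotor the softer the vibration, while zero-point energy and enthalpy stay harmonic. With this treatment the calculation arrives at a 37.6 kcal/mol barrier at ωB97M-V/def2-TZVP//B3LYP-D3(BJ)/def2-SVP in the gas phase, in free energy (low modes after Grimme, 1 atm), above the reactant at its lowest located minimum. Its companion at the other standard state is a 37.6 kcal/mol barrier at ωB97M-V/def2-TZVP//B3LYP-D3(BJ)/def2-SVP in the gas phase, in free energy (low modes after Grimme, 1 M), above the reactant at its lowest located minimum.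

The minimum at the reactant end of the path is a second starting point. The step then shows a 38.1 kcal/mol barrier at ωB97M-V/def2-TZVP//B3LYP-D3(BJ)/def2-SVP in the gas phase, in electronic energy, above the minimum at the reactant end of the path.

The step ends with a 0.5 kcal/mol reaction energy at ωB97M-V/def2-TZVP//B3LYP-D3(BJ)/def2-SVP in the gas phase, in electronic energy, between the reactant and the product, each at its lowest located minimum. As for the reaction energy, the blind forecast of 5.0 kcal/mol for the reaction energy in electronic energy between the reactant and the product, each at its lowest located minimum at ωB97M-V/def2-TZVP//B3LYP-D3(BJ)/def2-SVP in the gas phase came out 4.5 kcal/mol too high. The path itself shows a 1.9 kcal/mol reaction energy at ωB97M-V/def2-TZVP//B3LYP-D3(BJ)/def2-SVP in the gas phase, in electronic energy, between the minima at the two ends of the path. The geometry level shows a 3.0 kcal/mol reaction energy at B3LYP-D3(BJ)/def2-SVP in the gas phase, in electronic energy, between the minima at the two ends of the path.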